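Could you take me through this step, from its structures to the number a paper quotes for it?

Gladly. Begin with what sits around the alkene in the drawing, `[N-:4]=[N+:2]=[O:9].COC(=O)CN1C(=O)[CH:8]=[CH:1]C1=O>>COC(=O)CN1C(=O)[C@@H:8]2[O:9][N:2]=[N:4][C@@H:1]2C1=O`. The step drawn here, read from left to right, is a 1,3-dipolar cycloaddition of nitrous oxide to an alkene.

Each of the alkene carbons C8 and C1 carries one hydrogen and stands next to a carbonyl group. Those two carbonyl groups belong to an imide ring of five atoms, and its nitrogen bears a methylene group that leads to a methyl ester.

The left side holds two molecules. One is that imide, with its double bond between C8 and C1. The other is nitrous oxide, a chain of three atoms with N2 in the middle, double-bonded to N4 at one end and to O9 at the other. As drawn, N2 carries a formal positive charge and N4 a formal negative one.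

The right side holds one molecule. O9-C8 forms, a new bond from the oxygen end of the chain to one alkene carbon. N4-C1 forms, a new bond from the nitrogen end to the other alkene carbon. C8-C1 drops to a single bond, and O9-N2 drops to a single bond. N2 and N4 carry no formal charge on this side. The atoms O9, N2, N4, C1 and C8 make up a new ring of five atoms, which shares the C8-C1 bond with the imide ring. C8 and C1 are now drawn as stereocentres.

Geometries, harmonic frequencies and energies are all computed at B3LYP-D3(BJ)/def2-SVP in the gas phase; both reaction energies are taken between the separate, relaxed molecules of the two sides, the reactant side's energy being taken off the product side's; throughout this class two molecules become one. This step's reaction energy: -3.4 kcal/mol in electronic energy, -0.7 kcal/mol with zero-point energy; the correction is +2.7 kcal/mol. The correction is a change in zero-point energy, the energy that every vibration keeps even at absolute zero: two molecules end as one, so free motion has turned into further vibrations, and the product side holds more zero-point energy. For the 22,029 computed steps of whatever class in which two molecules become one, the largest with 28 non-hydrogen atoms, the corrections centre on a median of +4.5 kcal/mol, with four in five between +3.4 kcal/mol and +5.6 kcal/mol; for a similar step of a class not counted here: add 4.5 kcal/mol to its electronic reaction energy; margin 1.1 kcal/mol. That margin comes from the classes counted, most of them cycloadditions, and holds less often outside them. In this one class 152 steps are counted: median correction +3.0 kcal/mol, four fifths of them between +2.5 kcal/mol and +3.4 kcal/mol; this step lies inside that range. On a further step of the class the estimate of the reaction energy with zero-point energy is its electronic reaction energy plus 3.0 kcal/mol, give or take 0.5 kcal/mol, that range's farthest reach from its median; the two margins come from how far the corrections scatter; the error of the level itself is in neither. On this step, by the count of molecules alone, -3.4 kcal/mol plus 4.5 kcal/mol gives 1.1 kcal/mol, 1.8 kcal/mol from the computed -0.7 kcal/mol: outside the count's margin of 1.1 kcal/mol. By the class's median, -3.4 kcal/mol plus 3.0 kcal/mol, the estimate for this step is -0.4 kcal/mol: a gap of 0.3 kcal/mol to the computed -0.7 kcal/mol, inside the class's margin of 0.5 kcal/mol; on this step the class's rule is the closer of the two.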